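Student: In this rearrangement of an allyl vinyl ether, how do I follow what the bonds do on the way from ether to ketone?

Start with what the drawing shows. The reactant is `C[C:1]([O:3][C@H:2](C1CC1)[CH:4]=[CH2:7])=[CH2:9]`. O3 is the ether oxygen, and it joins two unsaturated arms. On one side it is bonded to C1, which carries a methyl group and is doubly bonded to the methylene end C9. On the other side it is bonded to C2, a stereocentre that carries a cyclopropyl ring, a hydrogen and the vinyl group made of C4 and the methylene end C7. The product is `C[C:1](=[O:3])[CH2:9][CH2:7]/[CH:4]=[CH:2]/C1CC1`: a methyl ketone whose chain ends in a disubstituted alkene with the cyclopropyl ring still attached to C2.

Comparing the two drawings gives the list of changes. C9-C7 forms, joining the two methylene ends. O3-C2 breaks. C1-O3 rises to a double bond and becomes the carbonyl group. C2-C4 rises to a double bond, the new alkene. C9-C1 drops to a single bond. C4-C7 drops to a single bond. The six reacting atoms C1, O3, C2, C4, C7 and C9 make up a ring of six at the transition state, and the optimised structure there has the boat shape. The cyclopropyl ring and the methyl group appear unchanged on both sides.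

That leaves several things open. Do C9-C7 and O3-C2 change together or one after the other? Where on the path does the transition state lie? How high is the climb? Where do the atoms stand at the product end?

Two conventions are needed for the walk along the path. For the energies, energies are given in electronic energy at B3LYP-D3(BJ)/def2-SVP in the gas phase, unless something else is named, and a barrier is counted from the minimum at the reactant end of the path. For the bonds, bond orders are Wiberg bond orders in the IAO basis.

Take the position of the saddle point to begin with: the transition state lies at 40% of the stretch of the path in which the bonds change. The climb to it comes out as a barrier of 26.0 kcal/mol in electronic energy above the minimum at the reactant end of the path at B3LYP-D3(BJ)/def2-SVP in the gas phase. A single-point energy on the same geometry yields a barrier of 33.0 kcal/mol in electronic energy above the minimum at the reactant end of the path at ωB97M-V/def2-TZVP//B3LYP-D3(BJ)/def2-SVP in the gas phase.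

Now step just beyond the top and look at the two ends of the six-atom ring, the gap between the methylene carbons on one side and the gap between the oxygen and the stereocentre on the other. There, at 49% of the stretch of the path in which the bonds change the electronic energy at B3LYP-D3(BJ)/def2-SVP in the gas phase is 25.2 kcal/mol above the minimum at the reactant end of the path, with C9-C7 at 2.40 Å (bond order 0.36), O3-C2 at 2.09 Å (0.27).

With both bonds in view at one place, the question of sequence can be put to the whole path. In the calculation, along the path O3-C2 changes before C9-C7.

What remains is the product end. The things to look at there are whether the two methylene carbons have reached the distance of a carbon-carbon single bond, how much is left between O3 and C2, and where the energy stands relative to the starting ether. The computed path closes as follows: at 99% of the stretch of the path in which the bonds change the electronic energy at B3LYP-D3(BJ)/def2-SVP in the gas phase is 4.6 kcal/mol below the minimum at the reactant end of the path, with C9-C7 at 1.66 Å (bond order 0.92), O3-C2 at 2.46 Å (0.02).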